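`c1ccc(CC[C:3]#[CH:9])cc1.Cl[B:7](Cl)[Cl:5]`

Two bonds have to be made, C3-B7 and C9-Cl5, and one has to be broken, B7-Cl5, in the step `c1ccc(CC[C:3]#[CH:9])cc1.Cl[B:7](Cl)[Cl:5]>>Cl[B:7](Cl)/[C:3](CCc1ccccc1)=[CH:9]\[Cl:5]`. The step drawn here, read from left to right, is a haloboration of an alkyne, boron and the halogen adding to one side over four centres.

The left side holds two molecules. The first, `c1ccc(CC[C:3]#[CH:9])cc1`, is a terminal alkyne: C3 and C9 are the two carbons of its triple bond, C9 is the end carbon and bears one hydrogen, and C3 bears a two-carbon chain that ends in a phenyl ring. The second, `Cl[B:7](Cl)[Cl:5]`, is boron trichloride, with B7 as its boron and Cl5 as the one of its three chlorines that changes partner. The right side holds a single molecule, `Cl[B:7](Cl)/[C:3](CCc1ccccc1)=[CH:9]\[Cl:5]`, an alkene with a dichloroboryl group. In this product, B7 is bonded to C3 and keeps two chlorines, while Cl5 is bonded to C9. The C3-C9 link, drawn as a triple bond on the left, is drawn as a double bond on the right. At that double bond, C3 bears the boron group and the chain, and C9 bears the chlorine and the hydrogen. As drawn, B7 and Cl5 stand cis to each other across C3-C9, and the chain stands trans to Cl5.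

Throughout this class two molecules become one; both reaction energies are taken between the separate, relaxed molecules of the two sides, the reactant side's energy being taken off the product side's; the geometries, the harmonic frequencies and the energies all come from one level, B3LYP-D3(BJ)/def2-SVP in the gas phase; each species counts as an ideal gas at 1 atm, 298.15 K. This step has an electronic reaction energy of -20.9 kcal/mol; in free energy it stands at -6.9 kcal/mol: a correction of +14.0 kcal/mol. By itself the entropy term is +11.5 kcal/mol: of two molecules' translation and rotation only one molecule's is left in the product; zero-point energy and thermal enthalpy make up the other +2.5 kcal/mol of the correction. Class aside, over 22,021 computed steps in which two molecules become one, none larger than 28 non-hydrogen atoms, the corrections centre on a median of +18.1 kcal/mol, with four in five between +16.1 kcal/mol and +19.7 kcal/mol; for a similar step of a class not counted here: add 18.1 kcal/mol to its electronic reaction energy; margin 2.0 kcal/mol. That margin comes from the classes counted, most of them cycloadditions, and does not hold for every class: many steps that join two molecules add only about 15 kcal/mol. Among 62 counted steps of this class the median correction is +13.7 kcal/mol; +12.6 kcal/mol to +14.6 kcal/mol holds four in five; the step told here stands inside that range. To estimate the reaction energy in free energy of a further step of this class, add 13.7 kcal/mol to its electronic reaction energy and allow 1.1 kcal/mol, that range's farthest reach from its median; the two margins come from how far the corrections scatter; the error of the level itself is in neither. On this step, by the count of molecules alone, -20.9 kcal/mol plus 18.1 kcal/mol gives -2.8 kcal/mol, 4.1 kcal/mol from the computed -6.9 kcal/mol: outside the count's margin of 2.0 kcal/mol. Worked with the class's median, -20.9 kcal/mol plus 13.7 kcal/mol comes to -7.2 kcal/mol, 0.3 kcal/mol from the computed -6.9 kcal/mol, inside the class's margin of 1.1 kcal/mol; here the class's rule comes nearer.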